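Notes to self, straight from the drawing. Left side, first molecule, `C[N:5](C)[C:3]CC(F)(F)F`: C3 has exactly two neighbours, N5, which carries two methyl groups, and a methylene carbon, which carries a trifluoromethyl group. Left side, second molecule, `C[SiH3:7]`: Si7 has one methyl group and three hydrogens, and H7 is the name used here for the one among those three that moves. Right side, one molecule, `C[N:5](C)[C@H:3](CC(F)(F)F)[SiH2:7]C`. The step drawn here, read from left to right, is an insertion of a singlet carbene into the Si-H bond of a hydrosilane. The carbene carbon is C3, and the hydrosilane is the molecule with Si7. H7 passes from Si7 to C3: Si7-H7 breaks and C3-H7 is a new bond. The second new bond is C3-Si7, between that same carbon and the silicon. In the product C3 has four neighbours: N5, the methylene carbon, the former H7 and Si7. All four differ, and the drawing gives C3 one definite configuration, a stereocentre that the left side lacks. Si7 ends up with its methyl group, two hydrogens and C3. One set of geometries, optimised at B3LYP-D3(BJ)/def2-SVP, serves both levels; all energies are electronic energies in the gas phase; a reaction energy is the difference between the separate, relaxed molecules of the two sides. The reaction energy of this step is -55.9 kcal/mol at M06-2X/def2-TZVP, -54.8 kcal/mol at ωB97M-V/def2-TZVP: a shift of +1.1 kcal/mol. In this class, with 39 steps counted, the same change of level shifts the reaction energy by +1.9 kcal/mol in the median, by +1.4 kcal/mol to +2.4 kcal/mol in eight of ten; among those counted, this step lies under that span. For a further step in this class, the class's rule gives its reaction energy at ωB97M-V/def2-TZVP as the one at M06-2X/def2-TZVP plus 1.9 kcal/mol, with a margin of 0.5 kcal/mol, that span's farthest reach from its median; such a margin covers the move from one level to the other and says nothing of the error left at the second. This step by the rule: -55.9 kcal/mol plus 1.9 kcal/mol comes to -54.0 kcal/mol, where ωB97M-V/def2-TZVP gives -54.8 kcal/mol, 0.8 kcal/mol away, outside the margin.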